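`CC(C)(c1cccc(Cl)c1)[C:8]#[CH:9].C[S:7][OH:2]>>CC(C)(c1cccc(Cl)c1)/[CH:8]=[CH:9]/[S@:7](C)=[O:2]`

`CC(C)(CC#N)[C:8]#[CH:9].C[S:7][OH:2]>>CC(C)(CC#N)/[CH:8]=[CH:9]/[S@@:7](C)=[O:2]`

Read from left to right, both reactions drawn here are of one class: each is a syn addition of a sulfenic acid to an alkyne over five centres, giving the vinyl sulfoxide.

What stays the same in both reactions is the reacting core. The sulfenic acid is one molecule throughout: a methyl group on the sulfur S7, which is bonded to O2, and O2 carries H2. Each alkyne is a terminal one, with C9 as the end carbon bearing its own hydrogen and C8 as the inner carbon. C8 is attached to a quaternary carbon that carries two methyl groups. In both reactions two bonds form and one breaks: O2-H2 breaks, C8-H2 forms and C9-S7 forms. The C8-C9 bond, triple in the alkyne, is drawn double in the product, as is the S7-O2 bond, single in the sulfenic acid. O2 stays on S7 as the sulfoxide oxygen.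

The one group that is changed is the remaining substituent on the quaternary carbon. In the 3-chlorophenyl member it is a benzene ring with chlorine meta to the point of attachment; in the cyanomethyl member it is a methylene carrying a cyano group. The quaternary carbon stands between this group and C8, and the group itself holds no reacting atom. Each product is a vinyl sulfoxide: S7 sits on C9, C8 bears the former H2 and the quaternary carbon, and S7 and the quaternary carbon stand trans across the double bond as drawn.

A barrier means, for both members, the height above the separated molecules; all barriers here are electronic energies in the gas phase; one set of geometries, from B3LYP-D3(BJ)/def2-SVP, serves both levels; two barriers that lie 1.0 kcal/mol or less apart count as too close to call.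

The 3-chlorophenyl member comes to a barrier of 15.6 kcal/mol at B3LYP/def2-SVP, the cyanomethyl member to one of 14.5 kcal/mol; between the two lies a gap of 1.1 kcal/mol, the cyanomethyl member being the lower.

At B3LYP-D3(BJ)/def2-SVP the barrier is 8.5 kcal/mol for the 3-chlorophenyl member and 8.6 kcal/mol for the cyanomethyl member: the two lie 0.1 kcal/mol apart, too close to call.

The 3-chlorophenyl member's barrier moves by -7.1 kcal/mol from B3LYP/def2-SVP to B3LYP-D3(BJ)/def2-SVP, the cyanomethyl member's by -5.9 kcal/mol; the gap, the cyanomethyl member's barrier less the 3-chlorophenyl member's, goes from -1.1 kcal/mol to +0.1 kcal/mol: a move of 1.2 kcal/mol.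

Over 212 counted pairs, made of 169 reactions of this class, 6.9 kcal/mol is the median size of a barrier's move and 0.5 kcal/mol that of a gap's; eight of ten gaps move by 1.2 kcal/mol or less; 98 of the pairs have a gap that is called at B3LYP/def2-SVP: at B3LYP-D3(BJ)/def2-SVP the order is kept in 79 of these, turned round in none and too close to call in 19; this pair is one of those counted.

With a further pair of the class in view, the gap at B3LYP-D3(BJ)/def2-SVP is usually found within 1.2 kcal/mol of the gap at B3LYP/def2-SVP; a single barrier is another matter: its median move, 6.9 kcal/mol, is at least twice the gap's, 0.5 kcal/mol; these numbers leave aside how near either level comes to the truth.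

This pair's gap moves by 1.2 kcal/mol, within the 1.2 kcal/mol that eight of ten keep; and the order that is called at B3LYP/def2-SVP cannot be called at B3LYP-D3(BJ)/def2-SVP.

How often such an estimate holds was counted on some computed cases of the class; for further cases it may hold less often.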